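`Br[C:7]#[N+:1][O-:5].O=C1CCC[CH:4]=[C:8]1Cl`

Two bonds have to be made here: C7-C4 forms and O5-C8 forms. The partners are `Br[C:7]#[N+:1][O-:5]`, a three-atom chain of carbon, nitrogen and oxygen with bromine on the carbon end, and `O=C1CCC[CH:4]=[C:8]1Cl`, a six-membered ring ketone whose ring alkene carries chlorine on C8. C7-N1 drops to a double bond. C4-C8 drops to a single bond. The result is `O=C1CCC[C@H:4]2[C:7](Br)=[N:1][O:5][C@@:8]12Cl`, in which a new five-membered ring shares the C4-C8 edge with the old carbocycle. At the saddle point the reacting atoms C7, N1, O5, C8 and C4 form a ring of five atoms.

How high is the climb to that saddle point? And how does the answer depend on which kind of energy is quoted, and on the method used for the energy? The free energy of activation is the difference in free energy between the saddle point and the starting molecules, and it is the quantity that enters the rate expression. A convention comes before any value: energies are given in electronic energy at ωB97M-V/def2-TZVP//B3LYP-D3(BJ)/def2-SVP in the gas phase, unless something else is named, and a barrier is counted from the separated molecules.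

For the bare climb the calculation finds a barrier of 11.8 kcal/mol in electronic energy above the separated molecules at ωB97M-V/def2-TZVP//B3LYP-D3(BJ)/def2-SVP in the gas phase. Adding the vibrational ground level leads to a barrier of 12.4 kcal/mol in electronic energy with zero-point energy above the separated molecules at ωB97M-V/def2-TZVP//B3LYP-D3(BJ)/def2-SVP in the gas phase. The thermal step beyond that yields a barrier of 11.7 kcal/mol in enthalpy above the separated molecules at ωB97M-V/def2-TZVP//B3LYP-D3(BJ)/def2-SVP in the gas phase.

Next in line, this cycloaddition shows a barrier of 24.7 kcal/mol in free energy (harmonic, 1 atm) above the separated molecules at ωB97M-V/def2-TZVP//B3LYP-D3(BJ)/def2-SVP in the gas phase. As a shift, going from electronic energy to free energy (harmonic, 1 atm) at B3LYP-D3(BJ)/def2-SVP in the gas phase raises the barrier, counted from the separated molecules, by 12.9 kcal/mol. With the soft vibrations handled the other way, the same saddle point shows a barrier of 24.8 kcal/mol in free energy (low modes after Grimme, 1 atm) above the separated molecules at ωB97M-V/def2-TZVP//B3LYP-D3(BJ)/def2-SVP in the gas phase. Changing the standard state leaves a barrier of 22.8 kcal/mol in free energy (harmonic, 1 M) above the separated molecules at ωB97M-V/def2-TZVP//B3LYP-D3(BJ)/def2-SVP in the gas phase, and with both changes the value is a barrier of 22.9 kcal/mol in free energy (low modes after Grimme, 1 M) above the separated molecules at ωB97M-V/def2-TZVP//B3LYP-D3(BJ)/def2-SVP in the gas phase.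

What do other methods say for the same structures? Side by side, on the geometries optimised at B3LYP-D3(BJ)/def2-SVP, the saddle point's and those of the minima on both sides, the barrier in electronic energy above the separated molecules in the gas phase comes to 6.1 kcal/mol at B3LYP-D3(BJ)/def2-SVP, 4.1 kcal/mol at B3LYP-D3(BJ)/6-31G(d), 8.6 kcal/mol at B3LYP-D3(BJ)/def2-TZVP, 15.2 kcal/mol at M06-2X/def2-TZVP and 11.8 kcal/mol at ωB97M-V/def2-TZVP. Against the method of the geometry, in electronic energy in the gas phase, the change from B3LYP-D3(BJ)/def2-SVP to B3LYP-D3(BJ)/6-31G(d)//B3LYP-D3(BJ)/def2-SVP lowers the barrier, counted from the separated molecules, by 2.1 kcal/mol. With the bigger basis, in electronic energy in the gas phase, the change from B3LYP-D3(BJ)/def2-SVP to B3LYP-D3(BJ)/def2-TZVP//B3LYP-D3(BJ)/def2-SVP raises the barrier, counted from the separated molecules, by 2.5 kcal/mol. For the other functional, in electronic energy in the gas phase, the change from B3LYP-D3(BJ)/def2-SVP to M06-2X/def2-TZVP//B3LYP-D3(BJ)/def2-SVP raises the barrier, counted from the separated molecules, by 9.1 kcal/mol.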